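The forecaster saw the two drawn structures, the list of bonds that change, the level and the medium; it saw no energy, no length and no bond order. The reactant is `c1ccc(O[C:6]([O:4][CH2:8][CH:2]=[CH2:7])=[CH2:3])cc1` and the product is `c1ccc(O[C:6](=[O:4])[CH2:3][CH2:7][CH:2]=[CH2:8])cc1`. In the reactant, C6 carries a phenoxy group, the terminal methylene C3 and the oxygen O4, and O4 is joined through C8 to the allyl carbons C2 and C7. In the product, C3 is bonded to C7, and O4 has become the carbonyl oxygen of a phenyl ester. One bond, C3-C7, forms, and one bond, O4-C8, breaks. C6-O4 rises to a double bond and C8-C2 rises to a double bond. C3-C6 drops to a single bond and C2-C7 drops to a single bond. The reacting atoms O4, C6, C3, C7, C2 and C8 make a ring of six atoms at the transition state, in the chair shape.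

The forecaster reasoned that the phenoxy oxygen on C6 would push electron density into the enolate-like part of the transition state. It reasoned that this would stabilise the partly broken carbon-oxygen bond, because it pictured some charge separation with negative character on O4 and positive character on the allyl part. The barrier was therefore expected to lie below the value that the forecaster assumed for an allyl vinyl ether without such a group. For the geometry, the forecaster thought that both partial bonds would be long. It reasoned that the substituent on C6 would tighten the forming carbon-carbon bond somewhat. The forecaster judged that the release of energy should tilt the transition state toward the reactant side, but it concluded that making and breaking would be advanced to a comparable degree. Its guess for the position was therefore central.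

The geometry comes next. In the optimised chair structure the new bond appears as a C3-C7 distance of 2.46 Å at the transition state, against a C3-C7 distance of 1.54 Å at the product end of the path. The blind forecast of 2.20 Å for C3-C7 at the transition state was 0.26 Å too short. The bond from oxygen to the allyl carbon starts from an O4-C8 distance of 1.44 Å at the reactant end of the path, and the saddle point has an O4-C8 distance of 1.87 Å at the transition state. For this second length, the forecast of 1.95 Å for O4-C8 was 0.08 Å too long, which counts as a hit. The saddle point is characterised by a single imaginary frequency of 447i cm-1.

The height of the step needs a convention: the level is ωB97X-D/def2-SVP//B3LYP-D3(BJ)/def2-SVP in the gas phase and the energies are given in electronic energy, unless something else is named; a barrier is counted from the minimum at the reactant end of the path. The calculation gives a 24.5 kcal/mol barrier in electronic energy above the minimum at the reactant end of the path at ωB97X-D/def2-SVP//B3LYP-D3(BJ)/def2-SVP in the gas phase. On the energy, the blind forecast of 25.0 kcal/mol for the barrier in electronic energy above the minimum at the reactant end of the path at ωB97X-D/def2-SVP//B3LYP-D3(BJ)/def2-SVP in the gas phase was 0.5 kcal/mol too high, which counts as a hit. Beyond the saddle point the path ends with a -35.6 kcal/mol reaction energy in electronic energy between the minima at the two ends of the path at ωB97X-D/def2-SVP//B3LYP-D3(BJ)/def2-SVP in the gas phase.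

The remaining question is how far the bonds have come at the saddle point. Here bond orders are Wiberg bond orders in the IAO basis and charges are IAO charges, at B3LYP-D3(BJ)/def2-SVP. In these terms, C3-C7 has covered 27% of the way to its product bond order at the transition state, and O4-C8 has covered 48% of the way to its product bond order. Breaking is thus further ahead of making than the forecaster's guess of comparable progress suggested. Over both bonds, the two forming and breaking bonds have made 38% of their change in bond order on average. As to where the transition state lies on the path, the blind forecast that the transition state would be central does not hold: the transition state is early.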